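Student: How close can somebody come to the barrier and the transition-state geometry of this cycloaddition when only the drawn structures are at hand?

Let me start with what the forecaster could see, and what stayed hidden. It had the two reactants and the product as drawn, the list of bonds that change, the method and the medium, and the questions to be answered. It saw nothing that the calculation produced. The reaction is `F[C:6]([CH:3]=[CH2:4])=[CH2:5].C=CC(=O)[CH:9]=[CH2:8]>>C=CC(=O)[C@@H:9]1[CH2:5][C:6](F)=[CH:3][CH2:4][CH2:8]1`, and partner A is `[CH2:4]=[CH:3][C:6](=[CH2:5])F`, which bears C3, C4, C5 and C6, and partner B is `C=CC(=O)[CH:9]=[CH2:8]`, which bears C8 and C9. In the drawing, fluorine stands on C6, and the four carbons C5, C6, C3 and C4 make up a chain of two double bonds joined by a single bond. The carbonyl carbon of the other molecule is attached to C9, and C8 is the free methylene end of that vinyl group. C4-C8 forms and C5-C9 forms, so a six-membered carbocycle closes. Within that new ring C3-C6 rises to a double bond, while C4-C3 drops to a single bond, and so do C6-C5 and C8-C9 in the drawn product.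

Now the reasoning. The forecaster reasoned that the ketone pulls electron density away from C8 and makes that carbon the one that takes up density from the fluorinated molecule most readily. It therefore expected C4-C8 to be the shorter of the two new contacts at the saddle point and C5-C9 to be the longer one. The forecaster thought that fluorine would push density toward C5, so that the best electronic pairing would have joined C5 to C8. Since the product joins the ends the other way, the forecaster expected the gap between the two lengths to be damped and the barrier to be raised somewhat. The forecaster pictured both new contacts as still long, the ring carbons as only partly pyramidal and the four-carbon chain as keeping much of its conjugation, so it expected an early transition state. For the barrier itself, the forecaster judged the fluorine to be a weak help and the ketone a middling one, and it guessed accordingly.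

On to the optimised saddle point, where the reacting atoms form a ring of six atoms in an endo arrangement, with the ketone's carbonyl group s-cis to the reacting C8-C9 double bond. I take the methylene-to-methylene contact to begin with. There the calculation finds a C4-C8 distance of 2.03 Å at the transition state. The forecast of 2.18 Å for C4-C8 came out 0.15 Å too long, which counts as a hit. The other contact, the one at the carbon next to the carbonyl group, appears with a C5-C9 distance of 2.57 Å. For this bond, the forecast of 2.36 Å for C5-C9 came out 0.21 Å too short.

How far along is the bonding at that geometry? A word on terms is needed here: by bond order is meant the Wiberg bond order in the IAO basis, by charge the IAO charge, at B3LYP-D3(BJ)/def2-SVP. Counted that way, C4-C8 has made 48% of its change in bond order at the transition state, and C5-C9 has made 22% of its change in bond order. Over both, the two forming bonds have made 35% of their change in bond order on average. As to where the saddle point lies on the path, the blind forecast that the transition state would be early holds: the saddle point is early.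

What remains is the height of the climb. The convention comes with it: energies are given in electronic energy at ωB97M-V/def2-TZVP//B3LYP-D3(BJ)/def2-SVP in the gas phase, unless something else is named, and a barrier is counted from the separated molecules. The geometry level on its own yields a 9.2 kcal/mol barrier in electronic energy above the separated molecules at B3LYP-D3(BJ)/def2-SVP in the gas phase. The refined single-point energy on the same geometry leads to a 16.0 kcal/mol barrier in electronic energy above the separated molecules at ωB97M-V/def2-TZVP//B3LYP-D3(BJ)/def2-SVP in the gas phase. Against that value, the blind forecast of 19.5 kcal/mol for the barrier in electronic energy above the separated molecules at ωB97M-V/def2-TZVP//B3LYP-D3(BJ)/def2-SVP in the gas phase came out 3.5 kcal/mol too high.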